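`COC[C:5]([C-:9](C#N)[N+:6](C)=[CH2:7])=[O:8]>>COC[C:5]1=[C:9](C#N)[N:6](C)[CH2:7][O:8]1`

`C[N+:6](=[CH2:7])[C-:9](C#N)[CH:5]=[O:8]>>C[N:6]1[CH2:7][O:8][CH:5]=[C:9]1C#N`

As drawn, from left to right, either reaction is a ring closure of an acyl azomethine ylide to a 4-oxazoline.

Same in both members: the reacting skeleton. Each reactant is an open-chain ylide. N6 carries a formal plus charge, a methyl group and a double bond to the methylene carbon C7. N6 is also bonded to C9, which carries the formal minus charge and a cyano group. C9 is bonded to the carbonyl carbon C5, whose oxygen is O8.

One new bond closes the chain: C7-O8 forms. Three other bonds are redrawn in the same step: N6-C7 drops to a single bond, C5-O8 drops to a single bond, and C9-C5 rises to a double bond. No bond breaks as drawn.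

The one change is the group on C5. The hydrogen member has a hydrogen atom there. The methoxymethyl member has a methoxymethyl group there, attached through its methylene carbon, with the ether oxygen and then the methyl group further out. C5 is itself a reacting atom, bonded to both O8 and C9, and the varied group sits directly on it.

Each product is an uncharged five-membered ring with one oxygen, one nitrogen and three carbons. Going round, the ring runs O8, C5, C9, N6, C7, with the varied group on C5, the cyano group on C9 and the methyl group on N6.

Both levels use one set of geometries, optimised at B3LYP-D3(BJ)/def2-SVP; either member's barrier starts from the reactant at its lowest located minimum; at 1.0 kcal/mol or less a gap counts as too close to call; electronic energy and the gas phase apply to every barrier here.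

For the methoxymethyl member the barrier at B3LYP-D3(BJ)/def2-SVP is 9.4 kcal/mol, for the hydrogen member it is 11.1 kcal/mol: the two lie 1.7 kcal/mol apart, and the methoxymethyl member has the lower barrier.

The barriers at ωB97M-V/def2-TZVP are 7.6 kcal/mol for the methoxymethyl member and 8.6 kcal/mol for the hydrogen member: the two lie 1.0 kcal/mol apart, too close to call.

Going from B3LYP-D3(BJ)/def2-SVP to ωB97M-V/def2-TZVP, the barrier of the methoxymethyl member moves by -1.8 kcal/mol, that of the hydrogen member by -2.5 kcal/mol: the gap (the hydrogen member's barrier less the methoxymethyl member's) goes from +1.7 kcal/mol to +1.0 kcal/mol and so moves by 0.7 kcal/mol.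

With 30 pairs of 33 reactions of this class counted, a gap moves by 0.4 kcal/mol in the median where a barrier moves by 2.2 kcal/mol (sizes alone), and by 0.6 kcal/mol or less in eight pairs of ten; the order that is called at B3LYP-D3(BJ)/def2-SVP, in 16 pairs, stands at ωB97M-V/def2-TZVP in 12, is turned round in none and is too close to call in 4; this pair is among those counted.

For a further pair of this class, take the gap at B3LYP-D3(BJ)/def2-SVP as the estimate of the gap at ωB97M-V/def2-TZVP, usually to within 0.6 kcal/mol; the barriers themselves move at least twice as far: 2.2 kcal/mol in the median against 0.4 kcal/mol; how true either level is lies outside these numbers.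

Worked on this pair: a move of 0.7 kcal/mol, beyond the allowance of 0.6 kcal/mol; the methoxymethyl member has the lower barrier at B3LYP-D3(BJ)/def2-SVP; at ωB97M-V/def2-TZVP the two are too close to call.

How often such an estimate holds was counted on some computed cases of the class; for further cases it may hold less often.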